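Notes on one ylide and one alkyne, for later. Start with what sits where on the drawing. The ylide is `C/[N+:3]([CH2-:8])=[CH:6]/[C:7](C)=O`. N3 carries a methyl group and the formal plus charge, and it links two carbons. C8 is a bare methylene with the formal minus charge and no substituent at all. C6 is joined to N3 by a double bond and bears one hydrogen and the acetyl group, whose carbonyl carbon is C7. The alkyne is `CS[C:5]#[C:1]C`. Its triple bond runs between C5, which bears the methylthio group, and C1, which bears a methyl group. So the two ends of each molecule differ, and two orientations are open.

Two bonds form in either case, and either product as drawn is a five-membered ring with one nitrogen. One way round is `C/[N+:3]([CH2-:8])=[CH:6]/[C:7](C)=O.CS[C:5]#[C:1]C>>CS[C:5]1=[C:1](C)[C@@H:6]([C:7](C)=O)[N:3](C)[CH2:8]1`. Here C6-C1 and C8-C5 form: C5 with its methylthio group lands on the unsubstituted carbon C8, and C1 with its methyl lands on C6, beside the acetyl group. The other way round is `C/[N+:3]([CH2-:8])=[CH:6]/[C:7](C)=O.CS[C:5]#[C:1]C>>CS[C:5]1=[C:1](C)[CH2:8][N:3](C)[C@@H:6]1[C:7](C)=O`. Here C6-C5 and C8-C1 form: C5 lands on the substituted carbon C6, and the product has the methylthio and acetyl groups on neighbouring ring atoms.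

The forecaster reasoned, probably mistakenly, that C8 would be the most nucleophilic end of the ylide and that the acetyl group would make C6 the more electrophilic end; in the usual picture, the enolate-like C6 is the nucleophilic end and the iminium-like C8 the electrophilic one. It reasoned that the sulfur lone pair would push density onto C1 and that C5 would be the site where a nucleophile would land. The forecaster argued that any cationic character on the way to the C6-C1 bond would sit next to sulfur. It judged that the methylthio group would be more comfortable beside the small methylene end C8 than beside the acetyl-bearing C6. The forecaster expected that the path with the methylthio-bearing carbon at the unsubstituted carbon would have the lower barrier.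

Energies now: here the level is ωB97M-V/def2-TZVP//B3LYP-D3(BJ)/def2-SVP in the gas phase, energies are told in electronic energy and a barrier is measured from the separated molecules, save where something else is named. The blind forecast that the methylthio-bearing carbon at unsubstituted carbon path would have the lower barrier does not hold: the barrier in electronic energy above the separated molecules at ωB97M-V/def2-TZVP//B3LYP-D3(BJ)/def2-SVP in the gas phase on the methylthio-bearing carbon at substituted carbon path, 5.5 kcal/mol, and that on the methylthio-bearing carbon at unsubstituted carbon path, 5.5 kcal/mol, are about the same.

Back to the geometry of each saddle point. Both transition states carry the label s-cis: the non-reacting carbonyl group on C6 has its oxygen on the same side of its bond to C6 as the double bond C6-N3. The next question is how far the new bonds have come. The bond orders are of Wiberg's kind, in the IAO basis, at B3LYP-D3(BJ)/def2-SVP.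

Take the orientation that joins C6 to C1 and C8 to C5. C6-C1 at the transition state of the methylthio-bearing carbon at unsubstituted carbon path, 2.51 Å, is longer than C8-C5, 2.32 Å. In bond order, C6-C1 stands at 20% of its change in bond order at the transition state of the methylthio-bearing carbon at unsubstituted carbon path, and C8-C5 stands at 26% of its change in bond order.

Now turn the alkyne end for end, and C6 meets C5 while C8 meets C1. C6-C5 at the transition state of the methylthio-bearing carbon at substituted carbon path, 2.58 Å, is longer than C8-C1, 2.25 Å. In bond order here, C6-C5 stands at 18% of its change in bond order at the transition state of the methylthio-bearing carbon at substituted carbon path, and C8-C1 stands at 29% of its change in bond order.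

Where on the path do these saddle points stand? The transition state is early in both paths.

Now put the two saddle points side by side in energy. The barrier in electronic energy above the separated molecules at ωB97M-V/def2-TZVP//B3LYP-D3(BJ)/def2-SVP in the gas phase of the methylthio-bearing carbon at unsubstituted carbon path and that of the methylthio-bearing carbon at substituted carbon path lie 0.0 kcal/mol apart, which counts as about the same. The methylthio-bearing carbon at unsubstituted carbon path and the methylthio-bearing carbon at substituted carbon path lie too close to name a winner.

The two products come next, the rings that differ in where the methylthio group stands. The reaction energy in electronic energy between the separate, relaxed molecules of the two sides at ωB97M-V/def2-TZVP//B3LYP-D3(BJ)/def2-SVP in the gas phase on the methylthio-bearing carbon at substituted carbon path, -72.6 kcal/mol, is lower than that on the methylthio-bearing carbon at unsubstituted carbon path, -71.5 kcal/mol.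

One more pair of barriers belongs in these notes, from the level used for the geometries. The barrier in electronic energy above the separated molecules at B3LYP-D3(BJ)/def2-SVP in the gas phase on the methylthio-bearing carbon at substituted carbon path, 1.4 kcal/mol, and that on the methylthio-bearing carbon at unsubstituted carbon path, 2.1 kcal/mol, are about the same.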